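`C[C:9](=[O:4])[C:1](C)=[C:7](C)C`

Notes to self on the enone ring closure. The atoms that matter are O4, C9, C1 and C7, and at the saddle point these reacting atoms form a ring of four. The whole step is `C[C:9](=[O:4])[C:1](C)=[C:7](C)C>>C[C:9]1=[C:1](C)[C:7](C)(C)[O:4]1`.

Reading the reactant `C[C:9](=[O:4])[C:1](C)=[C:7](C)C`: C9 is the carbonyl carbon, double-bonded to O4 and carrying a methyl group. C9 is joined to C1, which carries one methyl group. C1 is double-bonded to C7, which carries two methyl groups. So O4 and C7 are the two ends of a chain of four atoms.

Reading the product `C[C:9]1=[C:1](C)[C:7](C)(C)[O:4]1`: the C7-O4 bond forms, and that is the one new bond of the step. C1-C7 drops to a single bond. C9-C1 rises to a double bond. C9-O4 drops to a single bond. No bond breaks outright; the double bonds just change places while the chain closes on itself. The two methyl groups on C7 stay where they are, now next to the ring oxygen.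

Bookkeeping of how the numbers were made: the saddle point and the minima on both sides were optimised at B3LYP-D3(BJ)/def2-SVP, and every other level here is a single point on those structures.

Questions for later. How high is the barrier at the geometry's own level? How big is the spread in that number between the two other levels? Which way does each shift go?

Convention, said one time so I stop mixing things up: barriers are counted from the minimum at the reactant end of the path; unless something else is named they are given in electronic energy, in the gas phase, at B3LYP-D3(BJ)/def2-SVP.

For the climb from the open enone to the saddle point, with the saddle point and the minima on both sides kept as optimised at B3LYP-D3(BJ)/def2-SVP, the barrier in electronic energy above the minimum at the reactant end of the path in the gas phase comes to 46.2 kcal/mol at B3LYP-D3(BJ)/def2-SVP, 49.2 kcal/mol at M06-2X/def2-TZVP and 46.0 kcal/mol at ωB97M-V/def2-TZVP.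

For the energy of the closed product against the open enone, the calculation finds a reaction energy of 18.9 kcal/mol in electronic energy between the minima at the two ends of the path at B3LYP-D3(BJ)/def2-SVP in the gas phase.

Now the second level in turn. Here in electronic energy in the gas phase, the change from B3LYP-D3(BJ)/def2-SVP to M06-2X/def2-TZVP//B3LYP-D3(BJ)/def2-SVP raises the barrier, counted from the minimum at the reactant end of the path, by 3.0 kcal/mol. The closure comes with a reaction energy of 16.0 kcal/mol in electronic energy between the minima at the two ends of the path at M06-2X/def2-TZVP//B3LYP-D3(BJ)/def2-SVP in the gas phase.

Then the third level. For the product side, the single points yield a reaction energy of 15.4 kcal/mol in electronic energy between the minima at the two ends of the path at ωB97M-V/def2-TZVP//B3LYP-D3(BJ)/def2-SVP in the gas phase. As for the saddle point, in electronic energy in the gas phase, the change from B3LYP-D3(BJ)/def2-SVP to ωB97M-V/def2-TZVP//B3LYP-D3(BJ)/def2-SVP moves the barrier, counted from the minimum at the reactant end of the path, by 0.2 kcal/mol, which counts as about the same.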